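I start where I always start, by drawing the two partners and looking at what hangs on the atoms that have to react. The dipole `FC(F)[C:6]#[N+:8][S-:2]` carries a difluoromethyl group on C6. C6 is triply bonded to N8, which bears the formal plus charge, and S2 at the other end bears the formal minus charge. The imine `C/[CH:3]=[N:1]/c1ccc(Cl)cc1` has a methyl group and a hydrogen on C3, a para-chlorophenyl group on N1, and a double bond between C3 and N1.

So the dipole offers two ends, C6 and S2, and the imine offers two ends, C3 and N1. They can be paired in two ways, and each way forms two bonds. Each product is a five-membered ring.

One pairing is the carbon to dipole carbon path, `FC(F)[C:6]#[N+:8][S-:2].C/[CH:3]=[N:1]/c1ccc(Cl)cc1>>C[C@H:3]1[C:6](C(F)F)=[N:8][S:2][N:1]1c1ccc(Cl)cc1`, where C6-C3 forms and S2-N1 forms. The carbon to dipole carbon path: this way round is one of two ways in which these two partners could add; calculation alone does not settle which way such partners take in an experiment. The other pairing is the carbon to dipole sulfur path, with the product `C[C@H:3]1[S:2][N:8]=[C:6](C(F)F)[N:1]1c1ccc(Cl)cc1`, where C6-N1 forms and S2-C3 forms.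

Look at what the two rings have in common. C6 keeps its difluoromethyl group, C3 keeps its methyl group, and N1 keeps its aryl ring. C3-N1 drops to a single bond on each path, and C6-N8 is drawn as a double bond in each product. The difference lies in the neighbours of sulfur: S2 is bonded to N8 and N1 in one ring, and to N8 and C3 in the other.

That leaves three things I want to know. How far has each new bond come at each transition state? How high is each barrier? And how does the charge on the reacting atoms differ between the two transition states?

The charges are IAO charges and the bond orders are of Wiberg's kind, in the IAO basis, at B3LYP-D3(BJ)/def2-SVP. Take the new bonds of the carbon to dipole carbon path, as the calculation has them: C6-C3 has covered 38% of the way to its product bond order at the transition state of the carbon to dipole carbon path, and S2-N1 has covered 22% of the way to its product bond order. C6-C3 is further along than S2-N1 at the transition state of the carbon to dipole carbon path. Now for the partner bonds of the rival pairing: C6-N1 has covered 30% of the way to its product bond order at the transition state of the carbon to dipole sulfur path, and S2-C3 has covered 18% of the way to its product bond order. As for where these saddle points stand, the transition state is early in both paths.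

Next, the heights. Unless something else is named, an energy here is an electronic energy at ωB97M-V/def2-TZVP on geometries from B3LYP-D3(BJ)/def2-SVP in the gas phase, and a barrier is counted from the separated molecules. In the calculation, going from the carbon to dipole carbon path to the carbon to dipole sulfur path lowers the barrier in electronic energy above the separated molecules at ωB97M-V/def2-TZVP//B3LYP-D3(BJ)/def2-SVP in the gas phase by 12.6 kcal/mol, from 11.7 kcal/mol to -0.9 kcal/mol. The carbon to dipole sulfur path is favoured over the carbon to dipole carbon path, of the paths computed. A second pair of figures comes from the functional used for the geometries: the barrier in electronic energy above the separated molecules at B3LYP-D3(BJ)/def2-SVP in the gas phase on the carbon to dipole carbon path, 3.1 kcal/mol, is higher than that on the carbon to dipole sulfur path, -4.8 kcal/mol. Each path closes its own ring, and for those two rings the reaction energy in electronic energy between the separate, relaxed molecules of the two sides at ωB97M-V/def2-TZVP//B3LYP-D3(BJ)/def2-SVP in the gas phase on the carbon to dipole sulfur path, -53.0 kcal/mol, is lower than that on the carbon to dipole carbon path, -43.7 kcal/mol.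

What differs in the charges at the two saddle points? Begin with the dipole carbon: the charge on C6 at the transition state of the carbon to dipole carbon path, 0.03 e, is more negative than that at the transition state of the carbon to dipole sulfur path, 0.11 e. The imine nitrogen shows a charge of -0.28 e on N1 at the transition state of the carbon to dipole carbon path, next to a charge of -0.23 e on N1 at the transition state of the carbon to dipole sulfur path. The imine carbon shows a charge of 0.02 e on C3 at the transition state of the carbon to dipole carbon path, next to a charge of 0.07 e on C3 at the transition state of the carbon to dipole sulfur path. The sulfur end of the dipole comes next: the charge on S2 at the transition state of the carbon to dipole carbon path, 0.14 e, is more positive than that at the transition state of the carbon to dipole sulfur path, -0.09 e.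

Does the charge on S2 go along with the barrier in this pair?

In this pair the lower barrier in electronic energy above the separated molecules at ωB97M-V/def2-TZVP//B3LYP-D3(BJ)/def2-SVP in the gas phase goes with the more negative charge on S2 at the transition state.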